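Does a sulfonyl sulfur in place of a ring carbon on the azide nitrogen change the height of the climb to the new ring, and what else has to be checked before anyone can say?

Start with the one thing that can be taken on trust, the drawing. One member reads `CSc1ccc([N:5]=[N+:8]=[N-:6])cc1.C=[C:7]=[CH2:1]>>C=[C:7]1[N:5](c2ccc(SC)cc2)[N:8]=[N:6][CH2:1]1`. Two bonds form, N5-C7 and N6-C1, and the reacting atoms make a ring of five atoms at the transition state. C7 is the central carbon of the allene `C=[C:7]=[CH2:1]`, and C1 is one of its terminal carbons. The other terminal carbon stays outside the ring, as a methylene end on C7. N5-N8 drops to a single bond, and so does C7-C1. All four members share this scheme, and the allene is the same in each.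

What differs, then? Only the group on N5, and N5 is itself a reacting atom. Beside the azide of the drawing stand `[N-:6]=[N+:8]=[N:5]S(=O)(=O)c1ccccc1`, `[N-:6]=[N+:8]=[N:5]c1ccc(C(F)(F)F)cc1` and `CS(=O)(=O)[N:5]=[N+:8]=[N-:6]`. As drawn, the members fall into two pairs. In 4-(methylthio)phenyl and 4-(trifluoromethyl)phenyl, a ring carbon is bonded to N5, and the two differ at the ring position opposite N5. In phenylsulfonyl and methylsulfonyl, a sulfur bearing two oxygens is bonded to N5.

A sceptic asks for the height next, and a height needs a convention: here the level is ωB97M-V/def2-TZVP//B3LYP-D3(BJ)/def2-SVP in the gas phase, energies are told in electronic energy and a barrier is measured from the separated molecules, save where something else is named. Set one member of each pair side by side: the barrier in electronic energy above the separated molecules at ωB97M-V/def2-TZVP//B3LYP-D3(BJ)/def2-SVP in the gas phase for the 4-(methylthio)phenyl member, 21.4 kcal/mol, and that for the phenylsulfonyl member, 20.5 kcal/mol, are about the same. Now the two that remain: the barrier in electronic energy above the separated molecules at ωB97M-V/def2-TZVP//B3LYP-D3(BJ)/def2-SVP in the gas phase for the 4-(trifluoromethyl)phenyl member, 21.6 kcal/mol, and that for the methylsulfonyl member, 21.1 kcal/mol, are about the same. Across all four, the calculation finds a range of 1.1 kcal/mol between the lowest and the highest value of the barrier in electronic energy above the separated molecules at ωB97M-V/def2-TZVP//B3LYP-D3(BJ)/def2-SVP in the gas phase in the series.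

Is the barrier the one quantity to look at? The far side of the path has to be checked too, so the next question is how the reaction energy runs from member to member. In rising order of the reaction energy in electronic energy between the separate, relaxed molecules of the two sides at ωB97M-V/def2-TZVP//B3LYP-D3(BJ)/def2-SVP in the gas phase: the 4-(methylthio)phenyl member, -43.5 kcal/mol, and the 4-(trifluoromethyl)phenyl member, -43.1 kcal/mol, about the same; the phenylsulfonyl member, -41.1 kcal/mol; the methylsulfonyl member, -39.9 kcal/mol.

That leaves the transition state itself, and two things have to be known there: the charge on the atom that carries the group, and how far each new bond has come. By bond order is meant the Wiberg bond order in the IAO basis, by charge the IAO charge, at B3LYP-D3(BJ)/def2-SVP. Does N5 look the same in the two pairs? With a ring carbon on it, the calculation shows N5 with a charge of -0.19 e at the transition state of the 4-(methylthio)phenyl member and N5 with a charge of -0.19 e at the transition state of the 4-(trifluoromethyl)phenyl member. With sulfur on it, the calculation shows N5 with a charge of -0.46 e at the transition state of the phenylsulfonyl member and N5 with a charge of -0.48 e at the transition state of the methylsulfonyl member.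

And the new bonds? Where on the path does the saddle point stand? Here the transition state is early in all four members. Take one member from each pair, bond by bond. For the member with the ring carbon, N5-C7 stands at 26% of its change in bond order at the transition state of the 4-(methylthio)phenyl member, and N6-C1 stands at 35% of its change in bond order. For the member with the sulfur, N5-C7 stands at 25% of its change in bond order at the transition state of the methylsulfonyl member, and N6-C1 stands at 36% of its change in bond order.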